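`CS[C@@H]1[C@@H](C)[C@@H:8]2[CH:9]=[N:3][C@H:2]1[N:6]=[N:7]2`

A methylthio group and a methyl group stand on the two unlabelled carbons next to the reacting atoms C2 and C8 in the step drawn as `CS[C@@H]1[C@@H](C)[C@@H:8]2[CH:9]=[N:3][C@H:2]1[N:6]=[N:7]2>>CS[C@@H]1[C@@H](C)[CH:8]=[CH:9][N:3]=[CH:2]1.[N:7]#[N:6]`. The step drawn here, read from left to right, is a retro-Diels-Alder loss of dinitrogen from the bicyclic adduct of an azine and an alkene. The reactant `CS[C@H]1[C@H:2]2[N:3]=[CH:9][C@H:8]([N:7]=[N:6]2)[C@@H]1C` is a bicycle with C2 and C8 as its bridgeheads, and three bridges of two atoms each link them. One bridge is C9 and N3, joined by a double bond; another is N6 and N7, also joined by a double bond; the third is the pair of unlabelled carbons. C2 bears one hydrogen and is bonded to N3, N6 and the carbon with the methylthio group. C8 bears one hydrogen and is bonded to C9, N7 and the carbon with the methyl group. The product side has two molecules. One is `CS[C@H]1[CH:2]=[N:3][CH:9]=[CH:8][C@@H]1C`, a six-membered ring of five carbons and one nitrogen. The other is dinitrogen, `[N:7]#[N:6]`, made up of N6 and N7. C8-N7 breaks and N6-C2 breaks, and the drawing has no new bond between atoms that were unbonded. C8-C9 rises to a double bond, C2-N3 rises to a double bond, N3-C9 drops to a single bond, and N7-N6 rises to a triple bond. By reaction energy is meant the difference between the separate, relaxed molecules of the two sides; only the level of the energy changes: the geometries are those of B3LYP-D3(BJ)/def2-SVP; the comparison is of electronic energies in the gas phase. The reaction energy of this step is -32.1 kcal/mol at B3LYP-D3(BJ)/def2-SVP, -35.2 kcal/mol at ωB97M-V/def2-TZVP; that is a shift of -3.1 kcal/mol. For this class (538 counted steps), the shift has its median at -3.1 kcal/mol; -3.6 kcal/mol to -2.4 kcal/mol holds eight of ten; this step is among those counted and lies inside that span. For a further step of this class, take 3.1 kcal/mol off its reaction energy at B3LYP-D3(BJ)/def2-SVP to estimate the one at ωB97M-V/def2-TZVP, usually to within 0.7 kcal/mol, as far as that span reaches from the median; what the margin covers is the shift's spread among the counted steps, not the error of either level. Worked on this step, -32.1 kcal/mol less 3.1 kcal/mol makes -35.2 kcal/mol: the value at ωB97M-V/def2-TZVP, to the tenth.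

How often such an estimate holds was counted on some computed cases of the class; for further cases it may hold less often.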